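`O=[C:4]([N:7]=[N+:1]=[N-:3])[CH2:8]COc1ccccc1`

Take three bonds, C8-N7, C8-C4 and N7-N1, and read off from the reaction as drawn what has to become of each: `O=[C:4]([N:7]=[N+:1]=[N-:3])[CH2:8]COc1ccccc1>>[N:3]#[N:1].O=[C:4]=[N:7][CH2:8]COc1ccccc1`. The step drawn here, read from left to right, is a Curtius rearrangement.

What is the reactant? You have one molecule, `[N-:3]=[N+:1]=[N:7][C:4](=O)[CH2:8]COc1ccccc1`, an acyl azide. C4 is its carbonyl carbon, and it carries three partners: the carbonyl oxygen, C8 and N7. N7 opens a chain of three nitrogens, N7, N1 and N3, with a formal plus charge on N1 and a formal minus charge on N3. C8 is a methylene carbon; beyond it you find a second methylene group, then an ether oxygen, then a phenyl ring of six carbons. None of that tail carries a label, and none of its bonds is on your list of changes.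

What has to be made? One new single bond, C8-N7. What has to be broken? Two bonds: C8-C4, which ties the tail to the carbonyl carbon, and N7-N1, which ties the outer two nitrogens to the rest of the molecule. Two further bonds change in order. C4-N7 rises to a double bond. N1-N3, drawn double in the reactant, rises to a triple bond. C8 keeps its two hydrogens, and the carbonyl oxygen stays on C4.

What comes out? Dinitrogen, `[N:3]#[N:1]`, from N1 and N3, with no formal charge on either, and the isocyanate `O=[C:4]=[N:7][CH2:8]COc1ccccc1`, in which C4 bears the oxygen and N7 by two double bonds and N7 carries the tail through C8.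

Gas phase, electronic energies, barriers from the reactant at its lowest located minimum; the geometries come from B3LYP-D3(BJ)/def2-SVP. Between B3LYP-D3(BJ)/def2-SVP and B3LYP-D3(BJ)/def2-TZVP this step's barrier moves by -5.7 kcal/mol: from 35.6 kcal/mol to 29.9 kcal/mol. For that change the class's median is -5.7 kcal/mol over 203 steps computed alike; eight of ten lie between -6.8 kcal/mol and -5.2 kcal/mol; this step lies inside that span. What to allow for on a next step of this class computed alike: 1.1 kcal/mol around the barrier at B3LYP-D3(BJ)/def2-SVP with the class's median added, as in eight of ten or more of these steps. For this step the sum is 29.9 kcal/mol and the barrier at B3LYP-D3(BJ)/def2-TZVP 29.9 kcal/mol: 0.0 kcal/mol apart, within the allowance.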